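A silyl group and a substituted benzene ring sit on the carbonyl carbon, and that carbonyl carbon is the atom from which the silicon departs: `COc1ccc([C:3](=[O:2])[SiH3:1])cc1>>COc1ccc([C:3][O:2][SiH3:1])cc1`.

The step drawn here, read from left to right, is a 1,2-shift of silicon from carbon to oxygen in an acylsilane.

What does each reacting atom carry in the reactant? C3 has three neighbours: O2 through a double bond, Si1 through a single bond, and a carbon of the ring through a single bond. O2 is a terminal oxygen, and C3 is its one neighbour. Si1 has four neighbours, three hydrogens and C3.

What stands beyond the reacting atoms? The benzene ring has six carbons. Its one other substituent is a methoxy group, para to the acyl group, with its oxygen on the ring and a methyl group on that oxygen. The remaining ring positions carry hydrogen.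

Which bonds change? Si1-O2 forms. Si1-C3 breaks. C3-O2 drops to a single bond. The bond from C3 to the ring stays in place, as do the three silicon-hydrogen bonds and the whole methoxy group.

What is new in the product, `COc1ccc([C:3][O:2][SiH3:1])cc1`? C3 now bears two bonds, one to the ring and one to O2, and it carries neither hydrogen nor formal charge. O2 now bridges C3 and Si1. Si1 bears O2 and its three hydrogens, which gives it four neighbours on each side of the arrow.

Gas phase, electronic energies, barriers from the reactant at its lowest located minimum; the geometries come from B3LYP-D3(BJ)/def2-SVP.

This step's barrier reads 32.5 kcal/mol at B3LYP/def2-SVP and 33.9 kcal/mol at B3LYP-D3(BJ)/def2-SVP, a move by +1.4 kcal/mol.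

Among the 43 steps of its class computed alike the median move is +1.4 kcal/mol; between +0.5 kcal/mol and +2.1 kcal/mol lie eight of ten: this step lies inside that span.

What to allow for on a next step of this class computed alike: 0.9 kcal/mol around the barrier at B3LYP/def2-SVP with the class's median added, as in eight of ten or more of these steps.

On this step itself 32.5 kcal/mol with the median added gives 33.9 kcal/mol, 0.0 kcal/mol from the 33.9 kcal/mol at B3LYP-D3(BJ)/def2-SVP: within that allowance; without the median added the miss is 1.4 kcal/mol; this step is one of the 43 steps counted.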